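Bonds to make and break in `c12c(nc(n[c:7]2[O-:4])N)c(C[C@H]2OCCC2)c[nH]1.C[CH2:9][Br:1]>>C1CO[C@@H](C1)Cc1c2c([nH]c1)[c:7](nc(n2)N)[O:4][CH2:9]C.[Br-:1]`: O4-C9 forms and C9-Br1 breaks. The change drawn is a displacement of halide from an alkyl halide by an aryloxide.

Reading the drawing: in the substrate the formal negative charge sits on O4, which is bonded to C7, a carbon of a six-membered ring with two ring nitrogens, fused to a five-membered ring. In the bromoethane, C9 is the methylene carbon, bonded to Br1 and the methyl group. In the products O4 is bonded to both C7 and C9, and Br1 stands alone as bromide, carrying the charge.

Questions for this one saddle point: how high is it? How far does that number shift with the kind of energy? And how far with the choice of zero?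

A neural network potential named OrbMol v2 yielded both geometries and energies. For these notes, the scale is gas-phase electronic energy, from the isolated molecules, where nothing else is named. The saddle point of this step has a barrier that comes to 3.5 kcal/mol above the isolated molecules, in electronic energy. The path was traced from one starting conformer.

Now the kind of energy. Reminder on low modes after Grimme: each vibration's entropy lies between that of a harmonic oscillator and that of a free rotor, the softer the vibration the closer to the rotor, while zero-point energy and enthalpy stay harmonic. Same saddle point, next number: a barrier that comes to 16.3 kcal/mol above the separated molecules, in free energy (298 K, 1 atm, low modes after Grimme). Free energy instead of electronic energy lifts the barrier from the isolated molecules by 12.8 kcal/mol.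

Now the zero. Two partners offer two candidates: the molecules apart, and the pair they form. Taking the pair gives a barrier that comes to 15.9 kcal/mol above the complex of both partners, in electronic energy. From the complex of both partners the electronic barrier is 12.4 kcal/mol higher than from the separate molecules. The free-energy counterpart is a barrier that comes to 16.7 kcal/mol above the two partners' complex, in free energy. The potential was built to copy ωB97M-V/def2-TZVPD.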